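Notes for later, one step only. The forecaster could see the two structures, the bonds that change, the level and the medium, and none of the numbers: no energy, no length, no bond order, no charge. The step as drawn: `CCO[C:1](OCC)=[C:5]=O.C[C:3]#[CH:9]>>CCO[C:1]1(OCC)[C:5](=O)[CH:9]=[C:3]1C`. The step drawn here, read from left to right, is a [2+2] cycloaddition of a ketene with an alkyne to a cyclobutenone. Partner A is `CCO[C:1](=[C:5]=O)OCC`, which bears C1 and C5, and partner B is `[CH:9]#[C:3]C`, which bears C3 and C9.

Reading the drawing: C1 carries the two ethoxy groups and is double-bonded to C5, and C5 carries the carbonyl oxygen. On the other side, C3 carries the methyl group and C9 carries the hydrogen, with a triple bond between them. C1-C3 forms and C5-C9 forms, so a ring closes through C1, C5, C9 and C3. C1-C5 drops to a single bond, and C3-C9 drops to a double bond. In the drawn product, C1 keeps both ethoxy groups and C5 is the ketone carbon.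

Now the forecast. The forecaster reasoned that C5 would be the electrophilic site, open to attack by the nucleophilic end of the alkyne. It reasoned that the methyl group would push electron density so that developing positive charge would sit on C3, which would make C9 the nucleophilic end. The forecaster expected C5-C9 to have come a good way at the transition state, and it expected C1-C3 to have hardly started. It guessed a length for each of these two bonds. The forecaster concluded that one bond part formed and the other hardly formed would give a central transition state. For the height, the forecaster argued that the two ethoxy groups would feed electron density into the ketene and make attack at C5 harder. It expected the methyl group to help the nucleophilicity of the alkyne only a little. The forecaster thought that an alkyne would be a poor partner, since part of a strong triple bond would be lost. From these points the forecaster guessed a single figure for the barrier above the complex of the two partners.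

Now the saddle point itself. The calculation locates it with a single imaginary frequency of 372i cm-1. Start with the bond to C9: the optimised structure has C5-C9 at 1.97 Å at the transition state, set against C5-C9 at 1.49 Å at the product end of the path. The blind forecast of 2.10 Å for C5-C9 at the transition state was 0.13 Å too long, which counts as a hit. The other forming bond comes out with C1-C3 at 2.89 Å, set against C1-C3 at 1.53 Å at the product end of the path. The blind forecast of 2.75 Å for C1-C3 at the transition state was 0.14 Å too short, which counts as a hit.

Lengths say where the atoms sit; the electrons come next. The charges are IAO charges and the bond orders are of Wiberg's kind, in the IAO basis, at B3LYP-D3(BJ)/def2-SVP. For the forming bonds, the saddle point has a C5-C9 bond order of 0.36 at the transition state and a C1-C3 bond order of 0.07. Inside the partners, the same structure has a C1-C5 bond order of 1.47 and a C9-C3 bond order of 2.49. Counted between the two ends of the path, C5-C9 stands at 34% of its change in bond order, and C1-C3 stands at 8% of its change in bond order. The two forming bonds have made 21% of their change in bond order on average. The blind forecast that the transition state would be central does not hold: this is an early transition state.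

Now the motion along the imaginary mode. In that motion, of the stretching of the two forming bonds in the imaginary mode, C5-C9 makes up 97%, and of the stretching of the two forming bonds in the imaginary mode, C1-C3 makes up 3%.

Where does the charge go? Between the partners, partner B has given up 0.17 e of charge at the transition state, and partner A has taken up 0.17 e of charge at the transition state. The ketone carbon shows 0.36 e on C5 at the reactant end of the path and 0.26 e on C5 at the transition state. The hydrogen-bearing alkyne carbon shows -0.25 e on C9 at the reactant end of the path and -0.20 e on C9 at the transition state. The carbon with the two ethoxy groups shows 0.16 e on C1 at the reactant end of the path and 0.20 e on C1 at the transition state. The methyl-bearing carbon shows -0.01 e on C3 at the reactant end of the path and 0.07 e on C3 at the transition state.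

Now the orbitals. Partner A has the HOMO of partner A at -5.7 eV at B3LYP-D3(BJ)/def2-SVP and the LUMO of partner A at -1.4 eV at B3LYP-D3(BJ)/def2-SVP. Partner B has the HOMO of partner B at -7.3 eV at B3LYP-D3(BJ)/def2-SVP and the LUMO of partner B at 1.3 eV at B3LYP-D3(BJ)/def2-SVP. The gap from the HOMO of partner B to the LUMO of partner A at B3LYP-D3(BJ)/def2-SVP, 5.9 eV, is smaller than the gap from the HOMO of partner A to the LUMO of partner B at B3LYP-D3(BJ)/def2-SVP, 7.0 eV.

Then the energy. Unless something else is named, an energy here is an electronic energy at ωB97M-V/def2-TZVP on geometries from B3LYP-D3(BJ)/def2-SVP in the gas phase, and a barrier is counted from the complex of the two partners. Getting the partners into shape is the cost side: the electronic distortion energy of partner A at B3LYP-D3(BJ)/def2-SVP in the gas phase, 15.7 kcal/mol, is larger than that of partner B, 3.3 kcal/mol. Against it stands an electronic interaction energy of -12.5 kcal/mol between the two distorted partners at the transition state at B3LYP-D3(BJ)/def2-SVP in the gas phase. The same saddle point carries a barrier of 11.9 kcal/mol in electronic energy above the complex of the two partners at B3LYP-D3(BJ)/def2-SVP in the gas phase. The 15.7 kcal/mol of electronic energy to distort partner A, the 3.3 kcal/mol of electronic energy to distort partner B and the electronic interaction energy of -12.5 kcal/mol between them add up to the barrier of 6.5 kcal/mol in electronic energy above the separated molecules at B3LYP-D3(BJ)/def2-SVP in the gas phase. The depth of the complex is no sharp number here: in a double-zeta basis close partners borrow each other's basis functions, and that lowers both the complex and the transition state by a few kcal/mol against the separated molecules.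

Then the medium. Going from the gas phase to the SMD (solvation model based on density) continuum model of acetonitrile at B3LYP-D3(BJ)/def2-SVP, in electronic energy, moves the barrier, counted from the separated molecules, by 0.5 kcal/mol, which counts as about the same. Going from the gas phase to the SMD (solvation model based on density) continuum model of toluene at B3LYP-D3(BJ)/def2-SVP, in electronic energy, moves the barrier, counted from the separated molecules, by 0.2 kcal/mol, which counts as about the same.

The step as a whole has a -56.5 kcal/mol reaction energy in electronic energy between the minima at the two ends of the path at ωB97M-V/def2-TZVP//B3LYP-D3(BJ)/def2-SVP in the gas phase. Last, the height of the saddle point: the calculation arrives at a barrier of 15.6 kcal/mol in electronic energy above the complex of the two partners at ωB97M-V/def2-TZVP//B3LYP-D3(BJ)/def2-SVP in the gas phase. The blind forecast of 31.0 kcal/mol for the barrier in electronic energy above the complex of the two partners at ωB97M-V/def2-TZVP//B3LYP-D3(BJ)/def2-SVP in the gas phase was 15.4 kcal/mol too high.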